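The bonds to make and break in `COC(=O)c1ccc(/[CH:4]=[CH:1]\[CH2:7][N:2]=[N+:3]=[N-:8])cc1>>COC(=O)c1ccc([C@H:4]([CH:1]=[CH2:7])[N:8]=[N+:3]=[N-:2])cc1`: N8-C4 forms, N2-C7 breaks. Beside them, C1-C4 drops to a single bond and C7-C1 rises to a double bond. Read the chain of atoms in order: C4, C1, C7, N2, N3, N8. The atoms of the new bond are the two ends of that chain, and the bond that breaks lies in its middle. In the reactant the azide hangs on C7 through N2, with N8 as its free end. In the product it hangs on C4 through N8, with N2 as its free end. The benzene ring with its methyl ester stays on C4 in both structures. As drawn, C4 ends up carrying hydrogen, the ring, C1 and N8, a stereocentre, while C7 ends as a methylene end.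

As drawn, from left to right, this step is a [3,3]-sigmatropic shift of an allylic azide (Winstein rearrangement).

So what is "the barrier" of this one saddle point? How high does it come out at the reference level for these notes? How far does that number move when the geometries stay put and only the energy evaluation varies? And how far does it move once a continuum medium enters?

The convention for these notes: the level here is ωB97M-V/def2-TZVP//B3LYP-D3(BJ)/def2-SVP in the gas phase and the kind of energy electronic energy, save where another is named; a barrier is measured from the reactant at its lowest located minimum. With that fixed, the saddle point stands at a 28.4 kcal/mol barrier in electronic energy above the reactant at its lowest located minimum at ωB97M-V/def2-TZVP//B3LYP-D3(BJ)/def2-SVP in the gas phase.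

Now the geometries stay untouched and the method varies. Keeping the structures of the saddle point and of the minima on both sides as B3LYP-D3(BJ)/def2-SVP gave them, the barrier in electronic energy above the reactant at its lowest located minimum in the gas phase is 26.6 kcal/mol at B3LYP-D3(BJ)/def2-SVP, 30.0 kcal/mol at PBE0-D3(BJ)/def2-SVP, 27.5 kcal/mol at PBE0-D3(BJ)/def2-TZVP and 28.4 kcal/mol at ωB97M-V/def2-TZVP.

For later lookup, I want each offset from the level that made the geometries. On the first comparison, set against B3LYP-D3(BJ)/def2-SVP, PBE0-D3(BJ)/def2-SVP//B3LYP-D3(BJ)/def2-SVP raises the barrier, counted from the reactant at its lowest located minimum, by 3.4 kcal/mol, both in electronic energy in the gas phase. On the second, set against B3LYP-D3(BJ)/def2-SVP, PBE0-D3(BJ)/def2-TZVP//B3LYP-D3(BJ)/def2-SVP moves the barrier, counted from the reactant at its lowest located minimum, by 0.9 kcal/mol, which counts as about the same, both in electronic energy in the gas phase.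

The medium comes last: four continuum calculations, two models for each of two solvents. In the first pair, the barrier, counted from the reactant at its lowest located minimum, falls by 1.3 kcal/mol on the way from the gas phase into a conductor-like polarizable continuum model of acetonitrile, at B3LYP-D3(BJ)/def2-SVP, in electronic energy, and the barrier, counted from the reactant at its lowest located minimum, falls by 1.4 kcal/mol on the way from the gas phase into the SMD (solvation model based on density) continuum model of acetonitrile, at B3LYP-D3(BJ)/def2-SVP, in electronic energy. In the second pair, the barrier, counted from the reactant at its lowest located minimum, moves by 0.7 kcal/mol, which counts as about the same, on the way from the gas phase into a conductor-like polarizable continuum model of toluene, at B3LYP-D3(BJ)/def2-SVP, in electronic energy, and the barrier, counted from the reactant at its lowest located minimum, moves by 0.6 kcal/mol, which counts as about the same, on the way from the gas phase into the SMD (solvation model based on density) continuum model of toluene, at B3LYP-D3(BJ)/def2-SVP, in electronic energy.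

That leaves where the step leads. The step carries a 3.3 kcal/mol reaction energy in electronic energy between the minima at the two ends of the path at B3LYP-D3(BJ)/def2-SVP in the gas phase. The step also carries a 1.9 kcal/mol reaction energy in electronic energy between the minima at the two ends of the path at ωB97M-V/def2-TZVP//B3LYP-D3(BJ)/def2-SVP in the gas phase.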